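`CC/[N:5]=[C:9](\C)[N:4](C(C)C)[C:3](C)=O>>CC[N:5](/[C:9](C)=[N:4]/C(C)C)[C:3](C)=O`

`CC/[N:5]=[C:9](\C)[N:4](c1ccco1)[C:3](C)=O>>CC[N:5](/[C:9](C)=[N:4]/c1ccco1)[C:3](C)=O`

The pair shown is made of two reactions of a single class: from left to right as drawn, a 1,3-shift of an acyl group between the two nitrogens of an amidine each time.

Both reactions share one core: the carbon C9, which carries a methyl group and stands between two nitrogens, N5 with its ethyl group and N4. On the left-hand side of each reaction, C9 is double-bonded to N5 and single-bonded to N4, and N4 holds an acetyl group through the carbonyl carbon C3. N5 has no acyl group there. On the right-hand side, the acetyl group stands on N5, and N4 has lost it. For both members, C3-N5 forms and C3-N4 breaks. As drawn, C9-N5 drops to a single bond and N4-C9 rises to a double bond.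

The one group that is changed is the remaining substituent on N4. In the isopropyl member it is an isopropyl group, joined to N4 through the carbon that bears its two methyl groups. In the 2-furyl member it is a five-membered ring with one oxygen, joined to N4 through the ring carbon next to that oxygen. On each side of both reactions, this group stands directly on N4, one of the atoms whose bonds change.

At neither level is a structure relaxed again: reactants and products stand as optimised at B3LYP-D3(BJ)/def2-SVP; gas phase and electronic energy are common to the four reaction energies; both reaction energies are defined alike: the difference between the reactant and the product, each at its lowest located minimum, with the left-hand side subtracted; reaction energies are ranked with their signs, the more negative being the lower, and not ranked at 1.0 kcal/mol or less apart.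

The isopropyl member's reaction energy at M06-2X/def2-TZVP amounts to -3.3 kcal/mol, the 2-furyl member's to -6.1 kcal/mol; the 2-furyl member's reaction energy is the lower of the two, by 2.8 kcal/mol.

The isopropyl member has a reaction energy of -3.2 kcal/mol at ωB97M-V/def2-TZVP, the 2-furyl member one of -4.0 kcal/mol; neither is named as the lower, since 0.8 kcal/mol is too close to call.

The difference, the 2-furyl member's reaction energy less the isopropyl member's, is itself a reaction energy: that of a formal exchange, the 2-furyl member's reaction run forwards and the isopropyl member's run backwards.

The isopropyl member's reaction energy shifts by +0.1 kcal/mol between M06-2X/def2-TZVP and ωB97M-V/def2-TZVP; the 2-furyl member's shifts by +2.1 kcal/mol; the difference was -2.8 kcal/mol and becomes -0.8 kcal/mol: a change of 2.0 kcal/mol.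

The count for this class covers 71 pairs built from 64 reactions: a pair's difference changes by a median of 0.4 kcal/mol, against 0.4 kcal/mol for a reaction energy alone, both as sizes; in eight pairs out of ten the change is 1.0 kcal/mol or less; ranking is possible at M06-2X/def2-TZVP for 38 pairs: at ωB97M-V/def2-TZVP the ranking comes out the same in 32, opposite in none, too close to call in 6; that count includes this pair.

In the case of one more pair from this class, take the difference as it stands at M06-2X/def2-TZVP and use that value at ωB97M-V/def2-TZVP: eight pairs out of ten stay within 1.0 kcal/mol; the ranking is kept in 32 of 38 ranked pairs; here the difference is no steadier than a single reaction energy, whose median shift is 0.4 kcal/mol against 0.4 kcal/mol; the accuracy of either level is not what these counts test.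

This pair: a change of 2.0 kcal/mol in the difference, outside the 1.0 kcal/mol that covers eight pairs in ten; the ranking that can be given at M06-2X/def2-TZVP, with the 2-furyl member lower, is too close to call at ωB97M-V/def2-TZVP.

How often such an estimate holds was counted on some computed cases of the class; for further cases it may hold less often.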